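Start with what sits on the reacting carbons. In `c1ccc([C:9]#[N+:3][CH2-:5])cc1` a phenyl ring sits on C9, C9 is bonded to N3, and N3 is bonded to C5, a bare methylene end with a formal negative charge. In `FC(F)(F)C[C:1]#[CH:7]` the triple bond runs between C1 and C7: C1 carries a chain of one methylene and a trifluoromethyl group, and C7 carries a single hydrogen. Each partner therefore offers one carbon with a substituent and one carbon without.

Two new carbon-carbon bonds have to form, and the product is a five-membered ring. The fork lies in which end meets which. On the substituted carbon at unsubstituted carbon path, C9-C7 and C5-C1 form: `c1ccc([C:9]#[N+:3][CH2-:5])cc1.FC(F)(F)C[C:1]#[CH:7]>>FC(F)(F)C[C:1]1=[CH:7][C:9](c2ccccc2)=[N:3][CH2:5]1`. On the substituted carbon at substituted carbon path, C9-C1 and C5-C7 form: `c1ccc([C:9]#[N+:3][CH2-:5])cc1.FC(F)(F)C[C:1]#[CH:7]>>FC(F)(F)C[C:1]1=[CH:7][CH2:5][N:3]=[C:9]1c1ccccc1`. C1-C7 and C9-N3 end up as double bonds in both products.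

From these drawings the forecaster reasoned that C9 would be the more nucleophilic end of the pair, with the larger coefficient in the filled orbital. It reasoned that the trifluoroethyl chain would pull electrons out of the triple bond and make C7 the better site for attack. Matching these two sites would pair C9 with C7. The forecaster argued that bringing C9 up to C1 would put the two substituted carbons against each other and cost repulsion. The forecaster expected that the substituted carbon at unsubstituted carbon path would have the lower barrier.

Energies are given in electronic energy at ωB97M-V/def2-TZVP//B3LYP-D3(BJ)/def2-SVP in the gas phase, unless something else is named, and a barrier is counted from the separated molecules. The blind forecast that the substituted carbon at unsubstituted carbon path would have the lower barrier does not hold: the barrier in electronic energy above the separated molecules at ωB97M-V/def2-TZVP//B3LYP-D3(BJ)/def2-SVP in the gas phase on the substituted carbon at substituted carbon path, 6.8 kcal/mol, and that on the substituted carbon at unsubstituted carbon path, 7.4 kcal/mol, are about the same.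

Now look at the new bonds where each path crosses its saddle point. Take the path that joins C9 to C7 and C5 to C1: in the optimised structure, C9-C7 at the transition state of the substituted carbon at unsubstituted carbon path, 2.44 Å, is shorter than C5-C1, 2.55 Å. On the other branch, C9-C1 at the transition state of the substituted carbon at substituted carbon path, 2.48 Å, and C5-C7, 2.46 Å, are about the same.

Back to the two barriers: the barrier in electronic energy above the separated molecules at ωB97M-V/def2-TZVP//B3LYP-D3(BJ)/def2-SVP in the gas phase of the substituted carbon at unsubstituted carbon path and that of the substituted carbon at substituted carbon path lie 0.6 kcal/mol apart, which counts as about the same. The substituted carbon at substituted carbon path and the substituted carbon at unsubstituted carbon path lie too close to name a winner.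

What separates the two saddle points, then? The bond orders are of Wiberg's kind, in the IAO basis and the charges are IAO charges, at B3LYP-D3(BJ)/def2-SVP. Start with the carbon that bears the phenyl ring: the charge on C9 at the transition state of the substituted carbon at substituted carbon path, 0.01 e, and that at the transition state of the substituted carbon at unsubstituted carbon path, 0.03 e, are about the same. At the methylene end, the charge on C5 at the transition state of the substituted carbon at unsubstituted carbon path, -0.26 e, is more negative than that at the transition state of the substituted carbon at substituted carbon path, -0.23 e.

How far have the new bonds come at these points? The transition state is early in both paths. Within each path, at the transition state of the substituted carbon at substituted carbon path, C5-C7 and C9-C1 are about equally far along, and C5-C1 and C9-C7 are about equally far along at the transition state of the substituted carbon at unsubstituted carbon path.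

Past the saddle points come the two ring products, and the reaction energy in electronic energy between the separate, relaxed molecules of the two sides at ωB97M-V/def2-TZVP//B3LYP-D3(BJ)/def2-SVP in the gas phase on the substituted carbon at substituted carbon path, -95.8 kcal/mol, is higher than that on the substituted carbon at unsubstituted carbon path, -97.9 kcal/mol. One more look at the barriers, this time with the method used for the geometries: the barrier in electronic energy above the separated molecules at B3LYP-D3(BJ)/def2-SVP in the gas phase on the substituted carbon at substituted carbon path, 4.2 kcal/mol, and that on the substituted carbon at unsubstituted carbon path, 4.6 kcal/mol, are about the same.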